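Look at the two partners on the board, and begin with what sits on the reacting atoms. One partner is `COC(=O)[N-:5][N+:3](C)=[CH2:1]`. You see N3 carrying a methyl group and doubly bonded to the methylene end C1. N3 is drawn with a plus sign. Beside it stands N5, drawn with a minus sign and carrying a carbonyl group that bears a methoxy group. The other partner is `CC(=O)N[CH:9]=[CH2:6]`. Here C6 is a methylene end, doubly bonded to C9, and C9 carries the acetamido group.

Here is the whole step as drawn: `COC(=O)[N-:5][N+:3](C)=[CH2:1].CC(=O)N[CH:9]=[CH2:6]>>COC(=O)[N:5]1[N:3](C)[CH2:1][CH2:6][C@H:9]1NC(C)=O`. What class of step do you have in front of you? As drawn, from left to right, this step is a 1,3-dipolar cycloaddition of an azomethine imine to an alkene.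

Now read the bonds off the drawing. The new bond C1-C6 forms, and the new bond N5-C9 forms. C1-N3 drops to a single bond, and C6-C9 drops to a single bond. In the drawn product you count a five-membered ring with two neighbouring nitrogens. The methyl group remains on N3, the carbonyl group remains on N5, and the acetamido group remains on C9.

You need two conventions for what comes next. The level is B3LYP-D3(BJ)/def2-SVP in the gas phase, the energies are given in electronic energy and a barrier is counted from the complex of the two partners, unless something else is named. By bond order is meant the Wiberg bond order in the IAO basis, by charge the IAO charge.

Keep your eye on C1-C6 and N5-C9 as you go along the path from the reactant end. 3% of the way along the stretch of the path in which the bonds change, the electronic energy at B3LYP-D3(BJ)/def2-SVP in the gas phase lies 3.0 kcal/mol above the complex of the two partners; C1-C6 measures 2.83 Å (bond order 0.07), N5-C9 measures 2.64 Å (0.05).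

Where, with C1, C6, N5 and C9 in view, does the transition state lie? The transition state comes at 37% of the stretch of the path in which the bonds change. How far have C1-C6 and N5-C9 come there? The two forming bonds have made 28% of their change in bond order at the transition state, on average: by that measure (under 40% early, over 60% late) it is early; where it lies on the way, in per cent of the stretch, is another measure. In shape, the transition state at C1, C6, N5 and C9 is endo, the reference group being the acetamido group.

And how high is the barrier to joining C1 to C6 and N5 to C9? The calculation gives a barrier that comes to 7.6 kcal/mol above the complex of the two partners, in electronic energy at B3LYP-D3(BJ)/def2-SVP in the gas phase. Beside it stands a second computed figure, a barrier that comes to 12.2 kcal/mol above the complex of the two partners, in electronic energy at ωB97M-V/def2-TZVP//B3LYP-D3(BJ)/def2-SVP in the gas phase.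

Now look again at C1-C6 and N5-C9. 49% of the way along the stretch of the path in which the bonds change, the electronic energy at B3LYP-D3(BJ)/def2-SVP in the gas phase lies 5.6 kcal/mol above the complex of the two partners; C1-C6 measures 2.03 Å (bond order 0.57), N5-C9 measures 2.26 Å (0.32).

From the point at 49% of that stretch the energy has 46.2 kcal/mol yet to fall to the minimum at the product end of the path. The step as a whole carries a reaction energy of -40.6 kcal/mol between the minima at the two ends of the path, in electronic energy at B3LYP-D3(BJ)/def2-SVP in the gas phase.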